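Looking at `Cl[C:8](/[CH:3]=[CH:1]/COC[CH:5]=[CH2:2])=[CH2:9]>>Cl[C:8]1=[CH:3][C@H:1]2COC[C@H:5]2[CH2:2][CH2:9]1`, how high is the barrier, and what does the transition state look like?

The forecaster pictured the diene on C9, C8, C3 and C1 adding across the alkene on C5 and C2. Let us check that against the drawing, since it is a good habit to begin there. Two bonds form, C1-C5 and C9-C2. C3-C8 rises to a double bond. C1-C3 drops to a single bond, and the same goes for C8-C9 and C5-C2. The product has a five-membered ring that holds the oxygen, fused to a six-membered ring that carries the chlorine.

The step drawn here, read from left to right, is an intramolecular Diels-Alder reaction.

Now follow the reasoning toward a barrier. The forecaster reasoned that the alkene had no activating group and that the chlorine would not do much to polarize the pair. The barrier should then resemble that of an unactivated pair of the same kind. The tether should lower it by keeping the partners together, and bending the short chain should raise it again.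

Next come the two new bonds. The forecaster reasoned that C1-C5 would be the shorter bond and the more advanced one, because the chain kept C1 and C5 close and this bond would close the smaller ring. C9-C2 was expected to lag, since the two terminal methylene ends would sit farther apart and move more freely. The forecaster concluded that the transition state would be early, because both forming bonds should still be long and the pi systems should be only partly disrupted.

Now we can turn to the calculation, taking one question at a time. Unless something else is named, barriers are counted from the reactant at its lowest located minimum and given in enthalpy, in the gas phase, at ωB97M-V/def2-TZVP//B3LYP-D3(BJ)/def2-SVP. For the climb from the open chain, the calculation gives a 25.5 kcal/mol barrier in enthalpy above the reactant at its lowest located minimum at ωB97M-V/def2-TZVP//B3LYP-D3(BJ)/def2-SVP in the gas phase. The blind forecast of 24.0 kcal/mol for the barrier in enthalpy above the reactant at its lowest located minimum at ωB97M-V/def2-TZVP//B3LYP-D3(BJ)/def2-SVP in the gas phase came out 1.5 kcal/mol too low, which counts as a hit. Across the whole step the computed balance is a reaction energy that comes to -38.3 kcal/mol in enthalpy between the reactant and the product, each at its lowest located minimum at ωB97M-V/def2-TZVP//B3LYP-D3(BJ)/def2-SVP in the gas phase. As for its course, the path runs in one stage.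

On to the lengths. The computed geometries have a C1-C5 distance of 1.55 Å at the product end of the path and a C1-C5 distance of 2.31 Å at the transition state. The forecast of 2.22 Å for C1-C5 came out 0.09 Å too short, which counts as a hit. The other new bond shows a C9-C2 distance of 1.53 Å at the product end of the path and a C9-C2 distance of 2.20 Å at the transition state. The forecast of 2.36 Å for C9-C2 came out 0.16 Å too long. Side by side, C1-C5 at the transition state, 2.31 Å, is longer than C9-C2, 2.20 Å.

One more question remains, the look of the transition state. Bond orders are Wiberg bond orders in the IAO basis and charges are IAO charges, at B3LYP-D3(BJ)/def2-SVP. The new bonds carry a bond order of 0.30 for C1-C5 at the transition state and a bond order of 0.39 for C9-C2. In the diene the calculation finds a bond order of 1.34 for C3-C8, a bond order of 1.51 for C1-C3 and a bond order of 1.47 for C8-C9. The alkene bond stands at a bond order of 1.54 for C5-C2. Expressed as progress, C1-C5 stands at 30% of its change in bond order, and C9-C2 stands at 38% of its change in bond order. The blind forecast that C1-C5 would be the shorter and more advanced bond does not hold: C9-C2 leads at the transition state. On average the two forming bonds stand at 34% of their change in bond order. The blind forecast that the transition state would be early holds: the saddle point is early.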